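The question set: take the step `CO[C:5](=[O:2])[CH-:7][N+:1]#[C:3]c1ccccc1>>CO[c:5]1[o:2][c:3](-c2ccccc2)[n:1][cH:7]1` from its drawn structures to its barrier and its end point.

How far has the new C3-O2 bond come at the transition state, and how high is the climb to reach it?

As drawn, from left to right, this step is a ring closure of a C-acyl nitrile ylide to an oxazole.

On the left, C7 carries one hydrogen and the formal negative charge. It links C5 of the ester group to N1, which carries the formal positive charge. N1 is triply bonded to C3, and C3 bears the phenyl ring. C5 holds the methoxy group and the carbonyl oxygen O2.

The product as drawn holds a five-membered ring. O2 sits in it between C5 and C3, the phenyl ring stays on C3 and the methoxy group stays on C5.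

The new bond is C3-O2. As drawn, C5-O2 drops to a single bond and C7-C5 rises to a double bond, while C3-N1 is triple on the left and double on the right.

What separates C3 and O2 at the transition state, and how far has each of these bonds moved there?

In what comes, by bond order is meant the Wiberg bond order in the IAO basis, by charge the IAO charge, at B3LYP-D3(BJ)/def2-SVP.

The optimised transition state has a C3-O2 distance of 2.26 Å at the transition state. Set beside it stands a C3-O2 distance of 1.38 Å at the product end of the path.

The new bond shows a C3-O2 bond order of 0.22 at the transition state, and C3-O2 stands at 18% of its change in bond order. The neighbouring bonds in the same structure show a C5-O2 bond order of 1.52, a C7-C5 bond order of 1.21 and a C3-N1 bond order of 2.12.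

Where between reactant and product does this structure lie? The saddle point is early, and the path runs in one stage.

What happens to the charges on the two atoms that meet? The path starts with C3 with a charge of 0.05 e at the reactant end of the path and O2 with a charge of -0.49 e. The calculation then has C3 with a charge of 0.23 e at the transition state and O2 with a charge of -0.51 e.

How high is the climb? Energies are given in free energy (low modes after Grimme, 1 atm) at ωB97M-V/def2-TZVP//B3LYP-D3(BJ)/def2-SVP in the gas phase and a barrier is counted from the reactant at its lowest located minimum, unless something else is named.

In the calculation the climb comes out as a 6.5 kcal/mol barrier above the reactant at its lowest located minimum, in free energy (low modes after Grimme, 1 atm) at ωB97M-V/def2-TZVP//B3LYP-D3(BJ)/def2-SVP in the gas phase.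

Where does the step end? Its computed end point is a -27.7 kcal/mol reaction energy between the reactant and the product, each at its lowest located minimum, in free energy (low modes after Grimme, 1 atm) at ωB97M-V/def2-TZVP//B3LYP-D3(BJ)/def2-SVP in the gas phase.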